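I read the drawing: `O=c1o[cH:6][cH:3][cH:2][cH:9]1.CC[C:8](C=O)=[CH2:7]>>CC[C@@:8]1(C=O)[C@H:9]2C(=O)O[C@H:6]([CH:3]=[CH:2]2)[CH2:7]1`. C8 carries an ethyl group and a formyl group. C7 is a methylene end. In the ring, C9 stands next to the ring carbonyl carbon, and C6 stands on the ring oxygen. That ring has six atoms, five carbons and one oxygen. C9-C8 forms. C6-C7 forms. C8-C7 drops to a single bond. C9-C2 drops to a single bond, and so does C3-C6. C2-C3 rises to a double bond. In the product, C9 and C6 are linked three ways: through C2 and C3, through the carbonyl carbon and the ring oxygen, and through C8 and C7.

As drawn, from left to right, this step is a Diels-Alder reaction of a 2-pyrone with an alkene.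

Now I fix the geometries. The saddle point and the minima on both sides were optimised at B3LYP-D3(BJ)/def2-SVP. Every other level is a single point on those geometries. At the saddle point the shape is s-cis: the non-reacting carbonyl group on C8 has its oxygen on the same side of its bond to C8 as the double bond C8-C7. How high does that saddle point stand? What does each other level do to the number? Unless something else is named, barriers are counted from the separated molecules and given in electronic energy, in the gas phase, at B3LYP-D3(BJ)/def2-SVP.

I take the shifts now, each counted from the geometry's own level. I begin with a change of basis set alone. Going from B3LYP-D3(BJ)/def2-SVP to B3LYP-D3(BJ)/6-31G(d)//B3LYP-D3(BJ)/def2-SVP, in electronic energy in the gas phase, moves the barrier, counted from the separated molecules, by 0.7 kcal/mol: the two values count as about the same. Next I keep that basis set and leave out the dispersion term. Going from B3LYP-D3(BJ)/def2-SVP to B3LYP/6-31G(d)//B3LYP-D3(BJ)/def2-SVP, in electronic energy in the gas phase, raises the barrier, counted from the separated molecules, by 10.3 kcal/mol. Then I turn to a second functional on the original basis set. Going from B3LYP-D3(BJ)/def2-SVP to ωB97X-D/def2-SVP//B3LYP-D3(BJ)/def2-SVP, in electronic energy in the gas phase, raises the barrier, counted from the separated molecules, by 3.3 kcal/mol. I stay with that functional and change the basis set once more. Going from B3LYP-D3(BJ)/def2-SVP to ωB97X-D/def2-TZVP//B3LYP-D3(BJ)/def2-SVP, in electronic energy in the gas phase, raises the barrier, counted from the separated molecules, by 7.2 kcal/mol.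

Now the barriers themselves, in the same order. The calculation starts from a barrier that comes to 12.7 kcal/mol above the separated molecules, in electronic energy at B3LYP-D3(BJ)/def2-SVP in the gas phase. Next in line stands a barrier that comes to 12.0 kcal/mol above the separated molecules, in electronic energy at B3LYP-D3(BJ)/6-31G(d)//B3LYP-D3(BJ)/def2-SVP in the gas phase. Then comes a barrier that comes to 23.0 kcal/mol above the separated molecules, in electronic energy at B3LYP/6-31G(d)//B3LYP-D3(BJ)/def2-SVP in the gas phase. I write down a barrier that comes to 16.0 kcal/mol above the separated molecules, in electronic energy at ωB97X-D/def2-SVP//B3LYP-D3(BJ)/def2-SVP in the gas phase. The row closes with a barrier that comes to 19.9 kcal/mol above the separated molecules, in electronic energy at ωB97X-D/def2-TZVP//B3LYP-D3(BJ)/def2-SVP in the gas phase.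

One question remains: what about the product end of the path? I keep the same order of levels. The calculation starts from a reaction energy of -21.6 kcal/mol between the separate, relaxed molecules of the two sides, in electronic energy at B3LYP-D3(BJ)/def2-SVP in the gas phase. Next in line stands a reaction energy of -21.5 kcal/mol between the separate, relaxed molecules of the two sides, in electronic energy at B3LYP-D3(BJ)/6-31G(d)//B3LYP-D3(BJ)/def2-SVP in the gas phase. Then comes a reaction energy of -10.8 kcal/mol between the separate, relaxed molecules of the two sides, in electronic energy at B3LYP/6-31G(d)//B3LYP-D3(BJ)/def2-SVP in the gas phase. I write down a reaction energy of -29.9 kcal/mol between the separate, relaxed molecules of the two sides, in electronic energy at ωB97X-D/def2-SVP//B3LYP-D3(BJ)/def2-SVP in the gas phase. The row closes with a reaction energy of -23.3 kcal/mol between the separate, relaxed molecules of the two sides, in electronic energy at ωB97X-D/def2-TZVP//B3LYP-D3(BJ)/def2-SVP in the gas phase.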